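`CO[B:1](OC)[CH2:5][CH:3]=[CH2:6].c1coc([CH:9]=[O:2])n1`

As a synthetic chemist I look first at what sits on the reacting atoms. Boron B1 carries two methoxy groups and the allyl chain, joined through C5, with C3 next along and the terminal alkene carbon C6 at the end. The aldehyde carbon C9 carries the carbonyl oxygen O2 and sits directly on the five-membered oxazole ring, at the ring carbon between its oxygen and its nitrogen.

The reaction as drawn is `CO[B:1](OC)[CH2:5][CH:3]=[CH2:6].c1coc([CH:9]=[O:2])n1>>CO[B:1](OC)[O:2][C@@H:9](c1ncco1)[CH2:6][CH:3]=[CH2:5]`. The step drawn here, read from left to right, is an allylboration of an aldehyde.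

Two bonds form, C6-C9 and B1-O2, and C5-B1 breaks. In the same step C3-C5 rises to a double bond, while C6-C3 and O2-C9 each drop to a single bond. The saddle point and the minima on both sides were optimised at B3LYP-D3(BJ)/def2-SVP in the gas phase. At the saddle point the reacting atoms form a ring of six atoms, in a boat shape. Every other level here is a single point on those structures.

How high is the barrier for this step, and how far does that number differ from level to level on the same structures? And what of the reaction energy?

Unless something else is named, an energy here is an electronic energy at B3LYP-D3(BJ)/def2-SVP in the gas phase, and a barrier is counted from the separated molecules. The step starts with a barrier in electronic energy above the separated molecules at B3LYP-D3(BJ)/def2-SVP in the gas phase that comes to 3.2 kcal/mol. The first single point on those structures returns a barrier in electronic energy above the separated molecules at B3LYP/6-31G(d)//B3LYP-D3(BJ)/def2-SVP in the gas phase that comes to 13.0 kcal/mol. A second one, with the same basis set, returns a barrier in electronic energy above the separated molecules at M06-2X/6-31G(d)//B3LYP-D3(BJ)/def2-SVP in the gas phase that comes to 4.9 kcal/mol. Changing only the basis set gives a barrier in electronic energy above the separated molecules at M06-2X/def2-TZVP//B3LYP-D3(BJ)/def2-SVP in the gas phase that comes to 8.5 kcal/mol. The remaining two levels carry a barrier in electronic energy above the separated molecules at PBE0-D3(BJ)/def2-TZVP//B3LYP-D3(BJ)/def2-SVP in the gas phase that comes to 6.0 kcal/mol and a barrier in electronic energy above the separated molecules at ωB97X-D/def2-TZVP//B3LYP-D3(BJ)/def2-SVP in the gas phase that comes to 13.6 kcal/mol.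

Now the reaction energies. The step carries a reaction energy of -45.0 kcal/mol in electronic energy between the separate, relaxed molecules of the two sides at B3LYP-D3(BJ)/def2-SVP in the gas phase. Alongside it stand a reaction energy of -39.2 kcal/mol in electronic energy between the separate, relaxed molecules of the two sides at B3LYP/6-31G(d)//B3LYP-D3(BJ)/def2-SVP in the gas phase and a reaction energy of -49.7 kcal/mol in electronic energy between the separate, relaxed molecules of the two sides at M06-2X/6-31G(d)//B3LYP-D3(BJ)/def2-SVP in the gas phase. The other basis set brings a reaction energy of -46.8 kcal/mol in electronic energy between the separate, relaxed molecules of the two sides at M06-2X/def2-TZVP//B3LYP-D3(BJ)/def2-SVP in the gas phase, and the remaining two levels carry a reaction energy of -43.4 kcal/mol in electronic energy between the separate, relaxed molecules of the two sides at PBE0-D3(BJ)/def2-TZVP//B3LYP-D3(BJ)/def2-SVP in the gas phase and a reaction energy of -41.6 kcal/mol in electronic energy between the separate, relaxed molecules of the two sides at ωB97X-D/def2-TZVP//B3LYP-D3(BJ)/def2-SVP in the gas phase.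

How far does each barrier stand from the one at the geometry's own level? Taking the levels in the same order, in electronic energy in the gas phase, the change from B3LYP-D3(BJ)/def2-SVP to B3LYP/6-31G(d)//B3LYP-D3(BJ)/def2-SVP raises the barrier, counted from the separated molecules, by 9.8 kcal/mol. Next, in electronic energy in the gas phase, the change from B3LYP-D3(BJ)/def2-SVP to M06-2X/6-31G(d)//B3LYP-D3(BJ)/def2-SVP raises the barrier, counted from the separated molecules, by 1.7 kcal/mol. With the other basis set, in electronic energy in the gas phase, the change from B3LYP-D3(BJ)/def2-SVP to M06-2X/def2-TZVP//B3LYP-D3(BJ)/def2-SVP raises the barrier, counted from the separated molecules, by 5.3 kcal/mol. Then in electronic energy in the gas phase, the change from B3LYP-D3(BJ)/def2-SVP to PBE0-D3(BJ)/def2-TZVP//B3LYP-D3(BJ)/def2-SVP raises the barrier, counted from the separated molecules, by 2.8 kcal/mol. Finally, in electronic energy in the gas phase, the change from B3LYP-D3(BJ)/def2-SVP to ωB97X-D/def2-TZVP//B3LYP-D3(BJ)/def2-SVP raises the barrier, counted from the separated molecules, by 10.4 kcal/mol.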